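`C[N:4](O)[CH:6](C)C.N=[C:5]=[O:7]`

Let's start with what is on the board. N4 carries three groups: a methyl group, a hydroxy group and an isopropyl group, attached through C6. C6 bears two methyl groups and one hydrogen. The other partner is a short chain of three heavy atoms: C5 stands in the middle, double-bonded on one side to a nitrogen with one hydrogen and on the other to O7.

We write the whole reaction out: `C[N:4](O)[CH:6](C)C.N=[C:5]=[O:7]>>[H]/N=[C:5](/[O:7][CH:6](C)C)[N:4](C)O`.

Now we compare the two sides. The isopropyl group stands on N4 at the left and on O7 at the right, and N4 is bonded to C5 at the right. So N4-C5 forms, C6-O7 forms and C6-N4 breaks, while C5-O7 drops to a single bond. The methyl and hydroxy groups stay on N4. At the saddle point, the reacting atoms N4, C5, O7 and C6 form a ring of four atoms.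

The calculation optimises that saddle point and the minima on both sides at B3LYP-D3(BJ)/def2-SVP. Every other level we have is a single point on those structures. How high does this saddle point stand above the two separated molecules? And how far does that number differ from level to level?

The level is B3LYP-D3(BJ)/def2-SVP in the gas phase and the energies are given in electronic energy, unless something else is named; a barrier is counted from the separated molecules.

Let's take the shifts ahead of the barriers. We begin with the dispersion term: at B3LYP-D3(BJ)/def2-SVP, in electronic energy, the D3(BJ) dispersion term lowers the barrier, counted from the separated molecules, by 6.5 kcal/mol. Next comes a single point with another functional and another basis set: going from B3LYP-D3(BJ)/def2-SVP to M06-2X/def2-TZVP//B3LYP-D3(BJ)/def2-SVP, in electronic energy in the gas phase, raises the barrier, counted from the separated molecules, by 8.6 kcal/mol. A third functional on that same basis set is next: going from B3LYP-D3(BJ)/def2-SVP to ωB97M-V/def2-TZVP//B3LYP-D3(BJ)/def2-SVP, in electronic energy in the gas phase, raises the barrier, counted from the separated molecules, by 6.4 kcal/mol.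

Now for the barriers themselves, in the same order of levels. Written out level by level, with the saddle point and the minima on both sides kept as optimised at B3LYP-D3(BJ)/def2-SVP, the barrier in electronic energy above the separated molecules in the gas phase comes to 57.5 kcal/mol at B3LYP-D3(BJ)/def2-SVP, 64.0 kcal/mol at B3LYP/def2-SVP, 66.0 kcal/mol at M06-2X/def2-TZVP and 63.9 kcal/mol at ωB97M-V/def2-TZVP.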